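The reaction as drawn: `c1cccc(/[CH:6]=[CH:9]/C(=O)Nc2nonc2CCC)c1.[CH:3]1=[CH:8]C[CH:4]=[CH:5]1.FC(c1cc(cc(NC(Nc2cc(cc(C(F)(F)F)c2)C(F)(F)F)=S)c1)C(F)(F)F)(F)F>>c1(c(non1)NC([C@@H:9]1[C@@H:4]2[CH:5]=[CH:3][C@@H:8](C2)[C@H:6]1c1ccccc1)=O)CCC.FC(F)(c1cc(NC(=S)Nc2cc(cc(C(F)(F)F)c2)C(F)(F)F)cc(c1)C(F)(F)F)F`

The reaction is a Diels-Alder reaction of an unsaturated carbonyl compound with a thiourea beside it.

Which bonds change? On the left stand the substrate, the cyclopentadiene and the diaryl thiourea. The substrate carries its amide carbonyl on C9 and a phenyl ring on C6 of the alkene. The cyclopentadiene has its diene termini at C8 and C4. In the product C6-C8 and C9-C4 form, C9-C6, C8-C3 and C5-C4 each drop to a single bond, and C3-C5 becomes double. The diaryl thiourea stands unchanged on the right.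

How would the new bonds compare at the saddle point? The forecaster saw the structures, the bonds that change, the method and what was asked, but no number. The forecaster assumed that the diaryl thiourea would bind the amide carbonyl oxygen. It reasoned that the carbonyl would make C6 the electrophilic end of the alkene. The forecaster thought the phenyl ring on C6 would work against this by its size and by donating electron density. It expected C6-C8 to be clearly the shorter of the new bonds at the transition state.

How high should the barrier be? The forecaster reasoned that cyclopentadiene would be a reactive diene. It expected the lost conjugation with the phenyl ring and the disubstituted alkene to raise the barrier, and it judged amides to be weaker activators than esters or ketones. The forecaster thought the thiourea and the electron-withdrawing heteroaryl group on nitrogen would offset part of this.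

Now the calculation. Behind coordinates and energies stands OrbMol v2 (a neural network potential). The potential imitates ωB97M-V/def2-TZVPD. A small network taught on related steps at the potential's target DFT level corrected both geometries and energies. Barriers are counted from the starting minimum, as gas-phase electronic energy; in that minimum the molecules form a single complex.

How long are the new bonds at the transition state? The transition state has a C6-C8 separation of 2.05 Å. The forecast of 2.10 Å for C6-C8 turned out 0.05 Å too long. The other new bond shows C9-C4 at 2.36 Å in the transition state. The forecast of 2.45 Å for C9-C4 was 0.09 Å too long. Set beside these, the calculation returns C6-C8 measuring 1.57 Å at the product end and a C9-C4 distance of 1.58 Å at the path's end.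

What do the bond orders say of the same structure? Bond orders are of Wiberg's kind, from GFN2-xTB. The new bonds carry a C6-C8 bond order of 0.40 at the saddle point and a C9-C4 bond order of 0.24. The alkene bond shows a C9-C6 bond order of 1.38. The diene unit shows a C8-C3 bond order of 1.40, a C3-C5 bond order of 1.41 and a C5-C4 bond order of 1.49.

And the energies? The whole step comes with a reaction energy of -18.2 kcal/mol between the minima at either end, with the products still together as one complex. The transition state carries an activation barrier of 18.8 kcal/mol. The blind forecast of 21.0 kcal/mol for the barrier ended up 2.2 kcal/mol too high. Only one starting conformer and arrangement of the partners was followed. Not drawn is a hydrogen bond at all three points, from a hydrogen on nitrogen of the diaryl thiourea to a carbonyl oxygen. A hydrogen bond that is not drawn joins another hydrogen on nitrogen of the diaryl thiourea to a ring nitrogen (four bonds from C9) at all three points. The carbonyl group on the alkene lies under the diene (endo), and the other approach is not told here.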